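The nitrile oxide `N#Cc1cccc([C:2]#[N+:3][O-:6])c1` is a chain of three atoms, C2, N3 and O6. C2 carries an aryl ring with a cyano group in the meta position, N3 stands in the middle with a formal positive charge, and O6 ends the chain with a formal negative charge. The alkyne `CS[C:1]#[C:5]C` has its triple bond between C1 and C5, with a methylthio group on C1 and a methyl group on C5. The two ends of the chain can meet the two alkyne carbons in two ways, and each way closes a five-membered ring. In the methylthio-bearing carbon at oxygen path, `N#Cc1cccc([C:2]#[N+:3][O-:6])c1.CS[C:1]#[C:5]C>>CS[c:1]1[o:6][n:3][c:2](-c2cccc(C#N)c2)[c:5]1C`, the new bonds are C2-C5 and O6-C1, and the product is `CSc1onc(-c2cccc(C#N)c2)c1C`. In the methylthio-bearing carbon at carbon path, `N#Cc1cccc([C:2]#[N+:3][O-:6])c1.CS[C:1]#[C:5]C>>CS[c:1]1[c:2](-c2cccc(C#N)c2)[n:3][o:6][c:5]1C`, the new bonds are C2-C1 and O6-C5, and the product is `CSc1c(-c2cccc(C#N)c2)noc1C`. The methylthio group stands next to the ring oxygen in the first product and next to the aryl-bearing carbon in the second.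

From the structures alone, the forecaster reasoned that C2 would be the electrophilic end of the dipole and O6 the nucleophilic end. It reasoned that the cyano-bearing aryl group would pull electron density from the dipole and make C2 still more electron-poor. The forecaster argued that sulfur would donate a lone pair and build electron density on C5. It reasoned that C1 would then be the relatively positive end of the alkyne. The methyl group on C5 was thought to add a little in the same direction, which is probably mistaken, as a methyl group tends to push π density toward the far carbon, here C1. Matching ends should then pair C5 with C2 and O6 with C1. The forecaster expected that the methylthio-bearing carbon at oxygen path would have the lower barrier. The mismatched polarity of the other path should raise its transition state by a gap that the forecaster fixed in advance.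

Unless something else is named, barriers are counted from the separated molecules and given in electronic energy, in the gas phase, at ωB97M-V/def2-TZVP//B3LYP-D3(BJ)/def2-SVP. For the two barriers, the blind forecast that the methylthio-bearing carbon at oxygen path would have the lower barrier does not hold: the barrier in electronic energy above the separated molecules at ωB97M-V/def2-TZVP//B3LYP-D3(BJ)/def2-SVP in the gas phase on the methylthio-bearing carbon at oxygen path, 18.6 kcal/mol, is higher than that on the methylthio-bearing carbon at carbon path, 13.6 kcal/mol. The blind forecast of 2.5 kcal/mol for the gap by which the methylthio-bearing carbon at oxygen path would lie below the other, both barriers taken in electronic energy above the separated molecules at ωB97M-V/def2-TZVP//B3LYP-D3(BJ)/def2-SVP in the gas phase, came out 7.5 kcal/mol too large.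

The bond orders are of Wiberg's kind, in the IAO basis, at B3LYP-D3(BJ)/def2-SVP. On each path the reacting atoms form a ring of five atoms at the saddle point. Taken in the order of the fork, the calculation finds C2-C5 at 1.96 Å and O6-C1 at 3.43 Å at the transition state of the methylthio-bearing carbon at oxygen path. At the transition state of the methylthio-bearing carbon at oxygen path, O6-C1 is less advanced than C2-C5. For the second path the optimised structure has C2-C1 at 2.28 Å and O6-C5 at 2.29 Å at the transition state of the methylthio-bearing carbon at carbon path.

The methylthio-bearing carbon at carbon path is favoured over the methylthio-bearing carbon at oxygen path, of the paths computed. As for the size of the gap, the barrier in electronic energy above the separated molecules at ωB97M-V/def2-TZVP//B3LYP-D3(BJ)/def2-SVP in the gas phase of the methylthio-bearing carbon at carbon path lies 5.0 kcal/mol below that of the methylthio-bearing carbon at oxygen path.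

How far have the forming bonds come at the two saddle points? The mean share of their change in bond order that the two forming bonds have made at the transition state of the methylthio-bearing carbon at oxygen path, 21%, and that at the transition state of the methylthio-bearing carbon at carbon path, 19%, are about the same. How evenly do the two forming bonds share that change? The synchronicity at the transition state of the methylthio-bearing carbon at oxygen path, 0.44, is smaller than that at the transition state of the methylthio-bearing carbon at carbon path, 0.91. As for the position along the path, the transition state is early in both paths. Turning to the products, the reaction energy in electronic energy between the separate, relaxed molecules of the two sides at ωB97M-V/def2-TZVP//B3LYP-D3(BJ)/def2-SVP in the gas phase on the methylthio-bearing carbon at carbon path, -86.5 kcal/mol, is lower than that on the methylthio-bearing carbon at oxygen path, -83.5 kcal/mol.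

Only part of the levels tried single out the same path, and this verdict stands at the level named in the gap. The barrier in electronic energy above the separated molecules at B3LYP-D3(BJ)/def2-SVP in the gas phase on the methylthio-bearing carbon at oxygen path, 9.8 kcal/mol, and that on the methylthio-bearing carbon at carbon path, 9.7 kcal/mol, are about the same.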